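`C[c:10]1[n:6][n:9][cH:3][n:1][n:2]1.[CH:4]#[CH:5]>>C[C@@:10]12[N:6]=[N:9][C@@H:3]([N:1]=[N:2]1)[CH:5]=[CH:4]2`

`C[c:10]1[n:6][n:9][cH:3][n:1][n:2]1.CC(C)[C:4]#[CH:5]>>CC(C)[C:4]1=[CH:5][C@H:3]2[N:9]=[N:6][C@:10]1(C)[N:2]=[N:1]2`

One class holds both reactions shown: taken from left to right as drawn, either one is a Diels-Alder reaction of an azine with an alkyne.

The hydrogen member and the isopropyl member share one left-hand partner, a six-membered azine ring of C10, N6, N9, C3, N1 and N2 that carries a methyl group on C10 and a hydrogen on C3. Beside it stands an alkyne, with C4 triple-bonded to C5 and a hydrogen on C5. The right-hand side of each reaction is a single bicyclic molecule, in which three two-atom bridges, N6 with N9, N2 with N1 and C5 with C4, link the bridgehead atoms C10 and C3. Two bonds form, C10-C4 and C3-C5. No pair of atoms loses its bond, so nothing breaks as drawn. N6-N9 and N2-N1 each rise to a double bond; C10-N6, C10-N2, N1-C3 and N9-C3 each drop to a single bond; C4-C5 drops to a double bond. The one group that is changed stands on C4, itself an atom whose bonds change: a hydrogen in the hydrogen member, an isopropyl group in the isopropyl member. On the left-hand side this group sits on an alkyne carbon; on the right-hand side it sits on an alkene carbon bonded to C10.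

Either member's reaction energy is a difference between the separate, relaxed molecules of the two sides: right-hand side less left-hand side; the structures of reactants and products were optimised once, in the gas phase, and both media use them; reaction energies are ranked with their signs, the more negative being the lower, and not ranked at 1.0 kcal/mol or less apart; the four reaction energies are electronic energies, computed at B3LYP-D3(BJ)/def2-SVP. For the reaction energy in the gas phase the calculation returns -41.8 kcal/mol for the hydrogen member and -39.5 kcal/mol for the isopropyl member: the hydrogen member is lower in reaction energy by 2.3 kcal/mol. In a conductor-like polarizable continuum model of acetonitrile the reaction energy of the hydrogen member is -37.9 kcal/mol and that of the isopropyl member -36.1 kcal/mol; the two differ by 1.8 kcal/mol, with the hydrogen member the lower. The difference, the isopropyl member's reaction energy less the hydrogen member's, is itself a reaction energy: that of a formal exchange, the isopropyl member's reaction run forwards and the hydrogen member's run backwards. The step from the gas phase to the conductor-like model of acetonitrile changes the reaction energy of the hydrogen member by +3.9 kcal/mol and that of the isopropyl member by +3.4 kcal/mol: the difference goes from +2.3 kcal/mol to +1.8 kcal/mol, a change of 0.5 kcal/mol. From 84 reactions of this class 100 pairs were formed and counted: signs aside, the median is 3.2 kcal/mol for a reaction energy's shift and 0.4 kcal/mol for a difference's change, and 0.7 kcal/mol bounds the change in eight pairs out of ten; for the 82 pairs that can be ranked in the gas phase, the ranking in the conductor-like model of acetonitrile is the same in 74, reversed in none and too close to call in 8; the pairs counted for the class include this pair. Looking ahead to the next pair of this class, take the difference as it stands in the gas phase and use that value in the conductor-like model of acetonitrile: eight pairs out of ten stay within 0.7 kcal/mol; the ranking is kept in 74 of 82 ranked pairs; single reaction energies are shifted at least twice as much, 3.2 kcal/mol against 0.4 kcal/mol in the median; agreement between the two settings is counted; the accuracy of the continuum model is a separate matter. The rule, applied to this pair, misses by 0.5 kcal/mol, within the 0.7 kcal/mol allowed; the hydrogen member stays the lower member, in the gas phase and in the conductor-like model of acetonitrile.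

How often such an estimate holds was counted on some computed cases of the class; for further cases it may hold less often.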